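`N[CH:2]([OH:4])[NH:3][CH:7]=O`

Bonds made and broken in this step: C7-O4 forms, N3-C7 breaks and C2-O4 breaks. The starting molecule is `N[CH:2]([OH:4])[NH:3][CH:7]=O`. In it C2 carries an amino group, the hydroxyl oxygen O4 and the nitrogen N3, and N3 in turn carries the formyl carbon C7. The whole step reads `N[CH:2]([OH:4])[NH:3][CH:7]=O>>[H]/[N:3]=[CH:2]\N.O=[CH:7][OH:4]`.

Reading the drawing forward: O4 goes from C2 over to C7 and takes its hydrogen along, which turns the formyl group into the acid `O=[CH:7][OH:4]`. N3 is cut off from C7 and stays on C2. C2-N3 rises to a double bond in the drawn product `[H]/[N:3]=[CH:2]\N`. At the saddle point the reacting atoms C2, N3, C7 and O4 form a ring of four atoms. No hydrogen changes its partner in this step; the hydrogens on O4 and N3 stay where they are.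

Note to self on how the numbers were made. The saddle point and the minima on both sides were optimised at B3LYP-D3(BJ)/def2-SVP, and every other level named below is a single point on those structures.

Open questions. How high is the climb to this four-atom ring? How far does the number differ from one level to the next? What does the dispersion term do to it? Does the step cost or release energy overall?

Convention for these notes: unless something else is named, an energy here is an electronic energy at B3LYP-D3(BJ)/def2-SVP in the gas phase, and a barrier is counted from the minimum at the reactant end of the path.

Start with the geometry's own level, where the step has a barrier in electronic energy above the minimum at the reactant end of the path at B3LYP-D3(BJ)/def2-SVP in the gas phase that comes to 55.2 kcal/mol. Between the two ends, the same optimised structures give a reaction energy of 11.2 kcal/mol in electronic energy between the minima at the two ends of the path at B3LYP-D3(BJ)/def2-SVP in the gas phase.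

Next, the same name minus the dispersion term, which yields a barrier in electronic energy above the minimum at the reactant end of the path at B3LYP/def2-SVP//B3LYP-D3(BJ)/def2-SVP in the gas phase that comes to 55.3 kcal/mol. On that term itself: at B3LYP-D3(BJ)/def2-SVP, in electronic energy, the D3(BJ) dispersion term moves the barrier, counted from the minimum at the reactant end of the path, by 0.2 kcal/mol, which counts as about the same. The two products come out with a reaction energy of 9.9 kcal/mol in electronic energy between the minima at the two ends of the path at B3LYP/def2-SVP//B3LYP-D3(BJ)/def2-SVP in the gas phase.

Then the next level, for which the calculation finds a barrier in electronic energy above the minimum at the reactant end of the path at M06-2X/def2-TZVP//B3LYP-D3(BJ)/def2-SVP in the gas phase that comes to 57.2 kcal/mol. As for the shift, going from B3LYP-D3(BJ)/def2-SVP to M06-2X/def2-TZVP//B3LYP-D3(BJ)/def2-SVP, in electronic energy in the gas phase, raises the barrier, counted from the minimum at the reactant end of the path, by 2.1 kcal/mol. The end-to-end number here is a reaction energy of 11.1 kcal/mol in electronic energy between the minima at the two ends of the path at M06-2X/def2-TZVP//B3LYP-D3(BJ)/def2-SVP in the gas phase.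

The remaining level gives a barrier in electronic energy above the minimum at the reactant end of the path at ωB97M-V/def2-TZVP//B3LYP-D3(BJ)/def2-SVP in the gas phase that comes to 54.4 kcal/mol. Its end-to-end value is a reaction energy of 10.6 kcal/mol in electronic energy between the minima at the two ends of the path at ωB97M-V/def2-TZVP//B3LYP-D3(BJ)/def2-SVP in the gas phase. For the shift against the geometry's own level, going from B3LYP-D3(BJ)/def2-SVP to ωB97M-V/def2-TZVP//B3LYP-D3(BJ)/def2-SVP, in electronic energy in the gas phase, moves the barrier, counted from the minimum at the reactant end of the path, by 0.8 kcal/mol, which counts as about the same.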